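`C[N:8]=[C:10]=[N:7]CC#N.[O:9]=[CH:6][OH:4]`

A methyl group sits on N8 and a methylene group bearing a cyano group sits on N7, and these two nitrogen atoms flank C10; the partner molecule has one hydrogen on C6, a carbonyl oxygen O9 and a hydroxyl group made up of O4 and H4. The reaction as drawn is `C[N:8]=[C:10]=[N:7]CC#N.[O:9]=[CH:6][OH:4]>>C/[N:8]=[C:10](/[NH:7]CC#N)[O:9][CH:6]=[O:4]`. The step drawn here, read from left to right, is an addition of a carboxylic acid to a carbodiimide over a ring of six, giving the O-acylisourea. The left side holds two separate molecules: the carbodiimide, with C10 doubly bonded to both N7 and N8, and the carboxylic acid. The right side holds one molecule, in which the formyl group of the acid is attached through oxygen to the central carbon of the carbodiimide. Two bonds are new on the product side, N7-H4 and C10-O9, and one is gone, O4-H4. H4 passes from O4 to N7, which now carries the former H4, C10 and the methylene group. N7-C10 drops to a single bond. O9-C6 drops to a single bond as well, and C6-O4 rises to a double bond, with O4 now the carbonyl oxygen of the formyl group. In the product, C10 has three neighbours: N7, N8 and O9. Reaction energies are differences between the separate, relaxed molecules of the two sides; the geometries come from B3LYP-D3(BJ)/def2-SVP and stay the same at both levels; the energies are electronic, in the gas phase. The reaction energy of this step is -21.4 kcal/mol at B3LYP-D3(BJ)/def2-SVP, -18.5 kcal/mol at ωB97M-V/def2-TZVP; the shift is +2.9 kcal/mol. For this class (71 counted steps), the median shift is +2.2 kcal/mol, with eight of ten between +1.9 kcal/mol and +3.1 kcal/mol; this step is not among those counted; it lies inside that span. Given a further step of the class, add 2.2 kcal/mol to the value at B3LYP-D3(BJ)/def2-SVP, and the result estimates that step's reaction energy at ωB97M-V/def2-TZVP, allowing 0.9 kcal/mol, that span's farthest reach from its median; the margin is on the shift between the two levels alone, not on how accurate either level is. For this step the rule yields -21.4 kcal/mol plus 2.2 kcal/mol, that is -19.2 kcal/mol, where ωB97M-V/def2-TZVP gives -18.5 kcal/mol; the difference, 0.7 kcal/mol, is inside the margin; without the median shift the two values lie 2.9 kcal/mol apart.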